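Which bonds change between which atoms in `CCC(=O)C[N+:4]([B-:6](F)(F)[CH2:1][CH:7]=[CH2:8])=[CH2:3]>>CCC(=O)C[N:4]([B:6](F)F)[CH2:3][CH2:8][CH:7]=[CH2:1]`, and how far does the computed barrier of this step shift?

The step drawn here, read from left to right, is a transfer of the allyl group from boron to the imine carbon within the adduct of an allylborane with an imine, over a ring of six, giving an aminoborane.

In the reactant, N4 bears a formal positive charge and B6 a formal negative charge, and these two atoms are bonded to each other. N4 also carries a methylene group joined to the carbonyl carbon of a ketone, whose other substituent is an ethyl group, and it is double-bonded to C3, a methylene end. B6 also carries two fluorine atoms and C1, the methylene carbon of the allyl group. C1 is bonded to C7, and C7 is double-bonded to C8, the methylene end of the allyl group. In the step, C8-C3 forms and C1-B6 breaks. C7-C1 rises to a double bond, C8-C7 drops to a single bond, and N4-C3 drops to a single bond. The product carries no formal charges. Its B6 has three neighbours: N4 and two fluorine atoms. The chain on its N4 runs through C3, C8 and C7 to C1, a methylene end.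

All barriers rest on electronic energies from B3LYP-D3(BJ)/def2-SVP; the structures are the gas-phase ones throughout, and a solvent model is laid on them in single-point calculations; each barrier stands above the reactant at its lowest located minimum. The transition state computed for this step is a boat. From the gas phase to a conductor-like polarizable continuum model of acetonitrile this step's barrier goes from 11.6 kcal/mol to 14.2 kcal/mol, a shift of +2.6 kcal/mol with the change of medium. Across the 81 steps counted in this class, the shifts centre on a median of +2.1 kcal/mol, with eight of ten inside +0.9 kcal/mol to +3.2 kcal/mol; this step is one of the counted; it lies within that span. For a further step that belongs to this class, the barrier in the conductor-like model of acetonitrile is estimated as the one in the gas phase plus 2.1 kcal/mol; the margin on that is 1.2 kcal/mol (so far does the span reach from its median); the margin tells how well the one medium's barrier can stand in for the other's, nothing on the continuum model's accuracy; at 1.2 kcal/mol the margin is over half of the median's 2.1 kcal/mol: the rule says which way the barrier shifts rather than how far. This step's barrier by the rule is 11.6 kcal/mol plus 2.1 kcal/mol, which is 13.7 kcal/mol; the calculation in the conductor-like model of acetonitrile gives 14.2 kcal/mol; the gap, 0.5 kcal/mol, lies inside the margin; without the 2.1 kcal/mol of the rule the gap is 2.6 kcal/mol.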